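Question: for the shift of a formyl group in `[H]/N=C(/C=O)C(=O)O` to give `N=C=C(O)OC=O`, what would be forecast from the structures alone, and what does the calculation find, item by item?

The forecaster could see the two drawn structures, the list of changing bonds, and the method and medium to be used; it could see no energy, no length and no bond order. With labels the step is `[H]/N=[C:2](/[CH:6]=O)[C:8](O)=[O:9]>>N=[C:2]=[C:8](O)[O:9][CH:6]=O`. As drawn, the formyl carbon C6 sits on the imine carbon C2, and C2 also carries the acid carbon C8 with its carbonyl oxygen O9. In the step C2-C6 breaks and C6-O9 forms. In the drawing C8-C2 rises to a double bond and C8-O9 drops to a single bond. The reacting atoms C2, C6, O9 and C8 form a ring of four atoms at the transition state.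

The forecaster reasoned that the migrating carbon would have to bond to C2 and O9 at once. It reasoned that the new bond would be only partly made when the old one was already strongly stretched, so that such a shift should be costly. The forecaster thought that an electrophilic formyl carbon and a nucleophilic carbonyl oxygen should help, and that the imine nitrogen could push electron density toward C2. The forecaster judged that the product should lie well above the conjugated reactant. From an uphill step through a four-centre geometry it expected a high barrier. The forecaster argued that an uphill step should have a transition state like its product, so that C2-C6 should be largely broken and C6-O9 should already be fairly short. It therefore expected a late transition state.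

Now the calculation, geometry at the start. The breaking bond begins with C2-C6 at 1.52 Å at the reactant end of the path, and the optimised saddle point has C2-C6 at 2.06 Å at the transition state. On this bond, the forecast of 1.98 Å for C2-C6 was 0.08 Å too short, which counts as a hit. The forming bond shows C6-O9 at 1.63 Å and ends with C6-O9 at 1.37 Å at the product end of the path. The blind forecast of 1.80 Å for C6-O9 at the transition state was 0.17 Å too long.

For the electronic side a convention is needed: the bond orders are of Wiberg's kind, in the IAO basis and the charges are IAO charges. The saddle point carries a C6-O9 bond order of 0.59 at the transition state and a C2-C6 bond order of 0.35. The two bonds that only change order have a C8-C2 bond order of 1.27 and a C8-O9 bond order of 1.24. Counted as progress, C6-O9 has covered 57% of the way to its product bond order, and C2-C6 has covered 64% of the way to its product bond order. The two forming and breaking bonds have made 61% of their change in bond order on average. Regarding the position of the saddle point along the path, the blind forecast that the transition state would be late holds: this is a late transition state. The path has a single stage.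

The energies remain, and their convention comes with them: what follows is electronic energy at B3LYP-D3(BJ)/def2-SVP in the gas phase wherever nothing else is named, with each barrier counted from the minimum at the reactant end of the path. Between the two ends the calculation finds a 34.5 kcal/mol reaction energy in electronic energy between the minima at the two ends of the path at B3LYP-D3(BJ)/def2-SVP in the gas phase. A single-point check yields a 64.7 kcal/mol barrier in electronic energy above the minimum at the reactant end of the path at M06-2X/def2-TZVP//B3LYP-D3(BJ)/def2-SVP in the gas phase. A second one yields a 64.7 kcal/mol barrier in electronic energy above the minimum at the reactant end of the path at ωB97M-V/def2-TZVP//B3LYP-D3(BJ)/def2-SVP in the gas phase. At the geometry's own method the step has a 62.4 kcal/mol barrier in electronic energy above the minimum at the reactant end of the path at B3LYP-D3(BJ)/def2-SVP in the gas phase. For the height of the climb, the blind forecast of 43.0 kcal/mol for the barrier in electronic energy above the minimum at the reactant end of the path at B3LYP-D3(BJ)/def2-SVP in the gas phase was 19.4 kcal/mol too low.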